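`CS[C:3](=[S:7])[O:4][CH2:8]/[CH:5]=[CH:6]/C(C)=O`

Six atoms make up the ring in which the bonds change: S7, C3, O4, C8, C5 and C6. The reaction as drawn is `CS[C:3](=[S:7])[O:4][CH2:8]/[CH:5]=[CH:6]/C(C)=O>>CS[C:3]([S:7][C@H:6](C(C)=O)[CH:5]=[CH2:8])=[O:4]`. The step drawn here, read from left to right, is a [3,3] rearrangement of an O-allylic thiono compound to the S-allylic thiolo compound, drawn as one step. In the reactant, C3 carries the methylthio group, a double bond to S7 and a single bond to O4. O4 is joined to the methylene carbon C8, C8 to C5, and C5 by a double bond to C6, which bears the acetyl group. S7 and C6 stand at the two ends of this chain of six atoms. One bond forms, S7-C6, and one breaks, O4-C8. Around the ring, C3-O4 rises to a double bond and C8-C5 rises to a double bond, while S7-C3 drops to a single bond and C5-C6 drops to a single bond. In the product, C6 holds S7, the acetyl group and a vinyl group made of C5 and C8, and C3 carries S7, the methylthio group and a double bond to O4.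

Throughout, the charges are IAO charges and the bond orders are of Wiberg's kind, in the IAO basis. Unless the sentence names something else, read every energy as electronic energy at B3LYP-D3(BJ)/def2-SVP in the gas phase and every barrier as measured from the minimum at the reactant end of the path. The atoms to watch along the path are S7, C6, O4 and C8. At 27% of the stretch of the path in which the bonds change, the electronic energy at B3LYP-D3(BJ)/def2-SVP in the gas phase is 24.8 kcal/mol above the minimum at the reactant end of the path, with S7-C6 at 2.70 Å (bond order 0.17), O4-C8 at 1.84 Å (0.52). Where does the transition state lie? The transition state comes at 36% of the stretch of the path in which the bonds change. The optimised structure there is a boat: the six atoms of the ring lie roughly as in the boat form of cyclohexane, not as in its chair form. It is also s-cis, the non-reacting carbonyl group on C6 having its oxygen on the same side of its bond to C6 as the double bond C5-C6. How high does this transition state stand? The calculation finds a barrier of 25.7 kcal/mol above the minimum at the reactant end of the path, in electronic energy at B3LYP-D3(BJ)/def2-SVP in the gas phase. Beside it stands a barrier of 32.0 kcal/mol above the minimum at the reactant end of the path, in electronic energy at ωB97M-V/def2-TZVP//B3LYP-D3(BJ)/def2-SVP in the gas phase. How far have the two bonds changed at this saddle point? The two forming and breaking bonds have made 43% of their change in bond order at the transition state, on average: by that measure (under 40% early, over 60% late) it is central; where it lies on the way, in per cent of the stretch, is another measure. Which of S7-C6 and O4-C8 has come further there? At the transition state, S7-C6 is less advanced than O4-C8. Do the two bonds change together or one after the other? Along the path O4-C8 changes before S7-C6. In the calculation, O4-C8 has made half of its change by 31% of the stretch of the path in which the bonds change, and S7-C6 has made half of its change by 54% of that stretch. As for its profile, the path has a single stage.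

Attention now returns to S7-C6 and O4-C8. At 99% of the stretch of the path in which the bonds change, the electronic energy at B3LYP-D3(BJ)/def2-SVP in the gas phase is 9.1 kcal/mol above the minimum at the reactant end of the path, with S7-C6 at 2.04 Å (bond order 0.82), O4-C8 at 2.61 Å (0.02). The path goes on beyond the point at 99% of that stretch: the energy there is still 6.2 kcal/mol above the minimum at the product end of the path. The step has a reaction energy that comes to 2.9 kcal/mol between the minima at the two ends of the path, in electronic energy at B3LYP-D3(BJ)/def2-SVP in the gas phase. A path's ends need not be the lowest conformers: between the lowest located minima of the two sides, ωB97M-V/def2-TZVP gives an electronic reaction energy of -10.8 kcal/mol, so the reaction as a whole is downhill.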